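Which bonds must be made and broken in `CC(=O)[N-:5][N+:1](C)=[CH2:7].CN(C)C(=O)[C:8]#[CH:4]>>CC(=O)[N:5]1[N:1](C)[CH2:7][CH:4]=[C:8]1C(=O)N(C)C`, and what does the calculation find for the barrier of this step? The step drawn here, read from left to right, is a 1,3-dipolar cycloaddition of an azomethine imine to an alkyne. Two bonds form, C7-C4 and N5-C8, and none breaks. C7-N1, drawn double in the azomethine imine, drops to a single bond, and C4-C8, the triple bond of the alkyne, drops to a double bond. In the azomethine imine `[CH2:7]=[N+:1](C)[N-:5]C(C)=O`, N1 carries a methyl group and the formal positive charge, and it is bonded to N5 and to the methylene carbon C7. N5 carries the formal negative charge and an acetyl group. The alkyne `[CH:4]#[C:8]C(=O)N(C)C` has a hydrogen on C4 and a dimethylamide group on C8, attached through its carbonyl carbon. The product `CC(=O)[N:5]1[C:8](C(=O)N(C)C)=[CH:4][CH2:7][N:1]1C` carries no formal charges and has a five-membered ring of N1, N5, C8, C4 and C7, in which the acetyl-bearing N5 stands next to C8 with its dimethylamide group. All barriers rest on electronic energies from B3LYP-D3(BJ)/def2-SVP; each barrier stands above the separated molecules; nothing was optimised in a solvent model: the gas-phase geometries are kept, and the energy in such a model is computed on them as they are. In a conductor-like polarizable continuum model of acetonitrile this step's barrier is 4.3 kcal/mol; in the SMD (solvation model based on density) continuum model of acetonitrile it is 3.5 kcal/mol, and the shift is -0.8 kcal/mol. Across the 207 steps counted in this class, a median shift of -0.7 kcal/mol is found, and a span of -1.3 kcal/mol to -0.3 kcal/mol for eight of ten; this step belongs to those counted and lies within that span. With a further step of the class in view, take 0.7 kcal/mol off the value in the conductor-like model of acetonitrile, and the result estimates that step's barrier in the SMD model of acetonitrile; that estimate has a margin of 0.6 kcal/mol (so far does the span reach from its median); the margin is on the shift alone, not on how true either model is; with 0.6 kcal/mol of margin on 0.7 kcal/mol, eight cases of ten share the sign of the shift, while its size runs from -1.3 kcal/mol to -0.3 kcal/mol. This step's barrier by the rule is 4.3 kcal/mol less 0.7 kcal/mol, which is 3.6 kcal/mol; in the SMD model of acetonitrile the calculation finds 3.5 kcal/mol; the two lie 0.1 kcal/mol apart, inside the margin; the barrier in the conductor-like model of acetonitrile, left as it is, lies 0.8 kcal/mol from the value computed in the SMD model of acetonitrile.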